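`CS[C:7](=[S:8])[O:9][CH2:5][CH2:6]CC#N>>CS[C:7]([SH:8])=[O:9].N#CC[CH:6]=[CH2:5]`

`CS[C:7](=[S:8])[O:9][CH2:5][CH2:6]C(F)(F)C(F)(F)F>>CS[C:7]([SH:8])=[O:9].FC(F)(F)C(F)(F)[CH:6]=[CH2:5]`

As drawn, from left to right, either reaction is a Chugaev elimination.

The cyanomethyl member and the pentafluoroethyl member share one reacting core, a xanthate ester: C7 carries a methylsulfanyl group, a double bond to S8 and a single bond to O9, and O9 is joined to the methylene carbon C5, which is bonded to C6. In each reaction the thione sulfur S8 takes H6 from C6: the S8-H6 bond forms, the C6-H6 bond breaks, and the C5-O9 bond breaks. In the same step C6-C5 rises to a double bond, O9-C7 rises to a double bond, and C7-S8 drops to a single bond. The reacting atoms H6, S8, C7, O9, C5 and C6 form a ring of six atoms at the transition state. The one group that is changed stands on C6, an atom whose bond to H6 breaks. In the cyanomethyl member a methylene carbon joins C6 to a cyano group; in the pentafluoroethyl member a difluoromethylene carbon joins C6 to a trifluoromethyl group. Both reactions give the same sulfur product, in which C7 bears the carbonyl oxygen O9, the thiol sulfur S8 with the former H6, and the methylsulfanyl group. The second product is a terminal alkene with its double bond between C6 and C5, and the changed group stays on C6.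

One set of geometries, from B3LYP-D3(BJ)/def2-SVP, serves both kinds of energy, and the harmonic frequencies come from there too; the level and the medium stay the same throughout: B3LYP-D3(BJ)/def2-SVP, in the gas phase; the two barriers have one kind of zero: the reactant at its lowest located minimum; gaps of 1.0 kcal/mol or less are left uncalled; to get the zero-point-corrected energy, the harmonic vibrations' zero-point energy is added to the electronic energy. The cyanomethyl member's barrier stands at 41.0 kcal/mol and the pentafluoroethyl member's at 40.1 kcal/mol in electronic energy: 0.9 kcal/mol apart, and so too close to call. In the zero-point-corrected energy the barrier is 36.0 kcal/mol for the cyanomethyl member and 34.7 kcal/mol for the pentafluoroethyl member; the gap is 1.3 kcal/mol, and the lower barrier is the pentafluoroethyl member's. The cyanomethyl member's barrier moves by -5.0 kcal/mol from electronic energy to the zero-point-corrected energy, the pentafluoroethyl member's by -5.4 kcal/mol; the gap between the two, counted as the pentafluoroethyl member's barrier less the cyanomethyl member's, changes from -0.9 kcal/mol to -1.3 kcal/mol, by 0.4 kcal/mol. For the 75 pairs counted in this class, which 92 reactions make up, barriers move by 4.6 kcal/mol in the median, gaps by 0.3 kcal/mol, each taken without its sign; in eight of ten pairs the gap moves by 0.6 kcal/mol at most; among the 56 pairs with a called gap in electronic energy the order is the same in the zero-point-corrected energy for 53, the other way round for none and too close to call for 3; this pair is one of those counted. Where a further pair of the class comes in, the gap in electronic energy carries over to the zero-point-corrected energy as it is, within 0.6 kcal/mol in eight cases of ten; a single barrier is another matter: its median move, 4.6 kcal/mol, is at least twice the gap's, 0.3 kcal/mol; these numbers are on the change of the kind of energy alone, not on how true the harmonic treatment is. The gap of this pair moves by 0.4 kcal/mol, which lies within the 0.6 kcal/mol of eight in ten; too close to call in electronic energy, the pair's order is called in the zero-point-corrected energy: the pentafluoroethyl member has the lower barrier.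

How often such an estimate holds was counted on some computed cases of the class; for further cases it may hold less often.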